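The bonds to be made and broken carry their atom labels in the reaction as drawn: `[CH3:3][OH:4].C[C:1](CC(F)(F)F)=[O:5]>>[CH2:3]=[O:4].C[C@@H:1](CC(F)(F)F)[OH:5]`. As drawn, from left to right, this step is an uncatalysed transfer of two hydrogens from an alcohol to a carbonyl group. Two bonds form, H3-C1 and H4-O5, and two break, H3-C3 and O4-H4. The molecule that gives up H3 and H4 is methanol, `[CH3:3][OH:4]`: C3 carries three hydrogens, H3 among them, and is bonded to O4, which carries H4. The molecule that takes them up is the ketone `C[C:1](CC(F)(F)F)=[O:5]`. Its carbonyl carbon C1 bears a methyl group on one side and, on the other, a methylene group that is bonded to a trifluoromethyl group. O5 is doubly bonded to C1 and carries no hydrogen. The methyl, methylene and trifluoromethyl groups hold no labelled atom, and none of their bonds stands among those that change. H3 passes from carbon C3 to carbon C1, and H4 passes from oxygen O4 to oxygen O5, each between two atoms of the same element. Two further bonds change their order as drawn: C3-O4 rises to a double bond, and C1-O5 drops to a single bond. In the products, C3 bears two hydrogens and a double bond to O4, which carries no hydrogen: this is formaldehyde, `[CH2:3]=[O:4]`. C1 now bears the former H3 and a hydroxyl group made of O5 and the former H4 beside its methyl and methylene groups, four different groups in all, and the alcohol `C[C@H:1]([OH:5])CC(F)(F)F` is drawn with one defined configuration at C1. Geometries from B3LYP-D3(BJ)/def2-SVP; on them electronic energies in the gas phase, barriers from the separated molecules. The barrier of this step: 26.9 kcal/mol at B3LYP/def2-SVP; 22.6 kcal/mol at B3LYP-D3(BJ)/def2-SVP; the move, -4.3 kcal/mol. Among the 92 steps of its class computed alike the median move is -5.1 kcal/mol; between -6.5 kcal/mol and -4.1 kcal/mol lie eight of ten: this step lies inside that span. For a next step of this class computed alike: add the class's median to the barrier at B3LYP/def2-SVP and allow for 1.4 kcal/mol: in eight of ten or more of these steps the sum lay that near the barrier at B3LYP-D3(BJ)/def2-SVP. On this step itself 26.9 kcal/mol with the median added gives 21.8 kcal/mol, 0.8 kcal/mol from the 22.6 kcal/mol at B3LYP-D3(BJ)/def2-SVP: within that allowance; with nothing added the two barriers lie 4.3 kcal/mol apart; this step is one of the 92 steps counted. B3LYP-D3(BJ)/def2-SVP puts this step's barrier too low: on the same geometries ωB97M-V/def2-TZVP gives 32.1 kcal/mol.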